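`O=C(C(F)(F)F)/[CH:9]=[S+:2]/[O-:7].CCCC[C:4]#[CH:1]`

C9-C1 and O7-C4 are the two bonds to be made in `O=C(C(F)(F)F)/[CH:9]=[S+:2]/[O-:7].CCCC[C:4]#[CH:1]>>CCCC[C:4]1=[CH:1][C@@H:9](C(=O)C(F)(F)F)[S:2][O:7]1`. No atom leaves either molecule, and no bond is drawn as breaking outright. C9 of the sulfine meets C1, the end of the alkyne that carries hydrogen. O7 meets C4, the end that carries the butyl chain. C9-S2 drops to a single bond. C1-C4 is a triple bond on the left and a double bond on the right. S2 and O7 bear formal charges on the left and none on the right. The product is a ring of five atoms: S2, O7, C4, C1 and C9, with the trifluoroacetyl group on C9.

What kind of step is this, and from which starting form?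

As drawn, from left to right, this step is a 1,3-dipolar cycloaddition of a sulfine (a thiocarbonyl oxide) to an alkyne. This sulfine has two forms, and this step starts from the one with the larger group on carbon across from the oxygen; its barrier and reaction energy count from that form alone.

Where was the saddle point located, and what shape does it have? The saddle point and the minima on both sides were optimised at B3LYP-D3(BJ)/def2-SVP in the gas phase. At the saddle point the reacting atoms form a ring of five atoms. The arrangement is s-cis: the non-reacting carbonyl group on C9 has its oxygen on the same side of its bond to C9 as the double bond C9-S2.

How high is the barrier at the level of those structures? Unless the sentence names something else, read every energy as electronic energy at B3LYP-D3(BJ)/def2-SVP in the gas phase and every barrier as measured from the separated molecules. The calculation arrives at a 9.5 kcal/mol barrier in electronic energy above the separated molecules at B3LYP-D3(BJ)/def2-SVP in the gas phase.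

What number does each other level give? The first single point comes out as a 16.0 kcal/mol barrier in electronic energy above the separated molecules at B3LYP/def2-SVP//B3LYP-D3(BJ)/def2-SVP in the gas phase. The second comes out as a 15.1 kcal/mol barrier in electronic energy above the separated molecules at M06-2X/6-311+G(d,p)//B3LYP-D3(BJ)/def2-SVP in the gas phase.

What does each level give for the whole step, from the separate molecules to the ring? The geometry's own level yields a reaction energy that comes to -66.8 kcal/mol in electronic energy between the separate, relaxed molecules of the two sides at B3LYP-D3(BJ)/def2-SVP in the gas phase. The first single point yields a reaction energy that comes to -58.1 kcal/mol in electronic energy between the separate, relaxed molecules of the two sides at B3LYP/def2-SVP//B3LYP-D3(BJ)/def2-SVP in the gas phase. The second yields a reaction energy that comes to -65.9 kcal/mol in electronic energy between the separate, relaxed molecules of the two sides at M06-2X/6-311+G(d,p)//B3LYP-D3(BJ)/def2-SVP in the gas phase.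

How large is the shift in the barrier for each single point, set against the geometry's own level? Taking the levels in the same order, from B3LYP-D3(BJ)/def2-SVP to B3LYP/def2-SVP//B3LYP-D3(BJ)/def2-SVP the barrier, counted from the separated molecules, rises by 6.5 kcal/mol; both barriers are in electronic energy in the gas phase. For the second single point, from B3LYP-D3(BJ)/def2-SVP to M06-2X/6-311+G(d,p)//B3LYP-D3(BJ)/def2-SVP the barrier, counted from the separated molecules, rises by 5.6 kcal/mol; both barriers are in electronic energy in the gas phase. Outside that comparison, for steps of this kind the more reliable ωB97M-V/def2-TZVP puts the reaction energy about 10 kcal/mol higher than M06-2X/6-311+G(d,p) does, which would make it about -56 kcal/mol for this step. ωB97M-V/def2-TZVP also gives this step a barrier of 20.7 kcal/mol.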